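For the reaction `C[C:9]#[N+:5][S-:3].CO[C:6]1=[CH:7]CCC1=O>>CO[C@@:6]12C(=O)CC[C@@H:7]1[C:9](C)=[N:5][S:3]2`, where on the path does the transition state lie, and do the two new bonds change together or one after the other?

The answer starts with the groups on the reacting atoms. In `C[C:9]#[N+:5][S-:3]` a methyl group sits on C9, and C9 is triple-bonded to N5. N5 carries the formal positive charge and is bonded to S3, the terminal atom, which carries the formal negative charge. The ring of `CO[C:6]1=[CH:7]CCC1=O` is five-membered and holds one ketone group and two methylene groups. In that ring C6 bears a methoxy group and is bonded to the ketone carbon. Its partner in the double bond, C7, bears one hydrogen and is bonded to a methylene group.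

The step drawn here, read from left to right, is a 1,3-dipolar cycloaddition of a nitrile sulfide to an alkene.

Comparing the two sides of the reaction gives the bonds in question. Two bonds form, C9-C7 and S3-C6. C9-N5 is drawn triple on the left and double on the right, and C7-C6 drops to a single bond. The chain of C9, N5 and S3 stays linked, and each of its ends takes one ring carbon: the carbon with the methyl group goes to the carbon with the hydrogen, and the sulfur goes to the carbon with the methoxy group. The product as drawn holds two five-membered rings that share one bond.

The structures leave the height of the barrier open, and with it the place of the transition state and the order of the two bonds.

What follows is electronic energy at B3LYP-D3(BJ)/def2-SVP in the gas phase wherever nothing else is named, with each barrier counted from the complex of the two partners. By bond order is meant the Wiberg bond order in the IAO basis.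

Where, then, does the transition state lie? The transition state comes at 21% of the stretch of the path in which the bonds change, and judged by how far the bond changes have come, the transition state is early. The saddle point offers two distances to look at, one at each end of the chain, each with its bond order. At 21% of the stretch of the path in which the bonds change the electronic energy at B3LYP-D3(BJ)/def2-SVP in the gas phase is 9.6 kcal/mol above the complex of the two partners, with C9-C7 at 2.19 Å (bond order 0.30), S3-C6 at 3.03 Å (0.12). The climb comes out as a 9.6 kcal/mol barrier in electronic energy above the complex of the two partners at B3LYP-D3(BJ)/def2-SVP in the gas phase, beside a 14.3 kcal/mol barrier in electronic energy above the complex of the two partners at ωB97M-V/def2-TZVP//B3LYP-D3(BJ)/def2-SVP in the gas phase.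

The next place to look is the sulfur end of the chain: S3 and C6 are the atoms that close the new ring. At 98% of the stretch of the path in which the bonds change the electronic energy at B3LYP-D3(BJ)/def2-SVP in the gas phase is 25.0 kcal/mol below the complex of the two partners, with C9-C7 at 1.52 Å (bond order 0.97), S3-C6 at 2.07 Å (0.77).

The point at 98% of that stretch is not the path's end: its energy stands 2.7 kcal/mol above the minimum at the product end of the path. The calculation gives a reaction energy of -27.7 kcal/mol in electronic energy between the minima at the two ends of the path at B3LYP-D3(BJ)/def2-SVP in the gas phase.

How do the two new bonds compare along the path? C9-C7 is half changed at 30% of the stretch of the path in which the bonds change. S3-C6 is half changed at 62% of that stretch. Along the path S3-C6 lags behind C9-C7. B3LYP-D3(BJ)/def2-SVP puts this step's reaction energy too high: on the same geometries ωB97M-V/def2-TZVP gives -37.1 kcal/mol.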